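The question: what is the barrier of this step in two kinds of calculation, where does the step stand among the members of its class, and what is to be allowed for on a next step? As drawn in `[H]/[N:7]=[CH:1]\N.C=C[C:8](=[CH2:2])[NH2:4]>>[H]/[N:4]=[C:8](/C=C)[CH2:2][CH:1](N)[NH2:7]`, one amino group sits on C1, another sits on C8, and a vinyl group also sits on C8. A carbon-carbon bond forms, a hydrogen-nitrogen bond forms, a hydrogen-nitrogen bond breaks, a carbon-nitrogen single bond becomes a double bond, a carbon-carbon double bond becomes a single bond and a carbon-nitrogen double bond becomes a single bond: this step and the other members of its class, steps that start from two molecules, taken from a public data set and computed anew, share this pattern of bonds. The class takes in which changing bonds share an atom and leaves out all else in a structure; in size the members go up to 10 non-hydrogen atoms.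

The molecule with C1 is formamidine: C1 also carries one hydrogen and a double bond to N7, which carries one hydrogen. The molecule with C8 is a butadiene: its amino nitrogen is N4, H4 is one of the two hydrogens there, and C8 has a double bond to C2, a methylene end. C1-C2 forms between the formamidine carbon and that methylene end. N4-H4 breaks and N7-H4 forms. C2-C8 drops to a single bond, C8-N4 rises to a double bond and C1-N7 drops to a single bond. At the saddle point the reacting atoms form a ring of six atoms. The product is an open chain: C1 now bears one hydrogen, two amino groups and C2; N7 bears two hydrogens; C2 is a methylene link to C8; C8 bears the vinyl group and an imine nitrogen, N4, with one hydrogen.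

On geometries from B3LYP-D3(BJ)/def2-SVP throughout: electronic energies in the gas phase, with barriers from the separated molecules. This step's barrier reads 30.5 kcal/mol at B3LYP/def2-SVP and 23.2 kcal/mol at B3LYP-D3(BJ)/def2-SVP, a move by -7.3 kcal/mol. Of its class 34 steps are computed alike: for them that move has a median of -7.0 kcal/mol, and eight of ten lie between -7.8 kcal/mol and -5.3 kcal/mol: this step lies inside that span. Take the barrier at B3LYP/def2-SVP of a next step computed alike and add the median of its class; the barrier at B3LYP-D3(BJ)/def2-SVP should lie within 1.7 kcal/mol of that: it held in eight of ten or more of these steps. This step's own barriers, 30.5 kcal/mol at B3LYP/def2-SVP and 23.2 kcal/mol at B3LYP-D3(BJ)/def2-SVP, differ by 7.3 kcal/mol; the class's median added gives a sum of 23.5 kcal/mol, 0.3 kcal/mol away: within the allowance. This step is one of the 34 steps counted.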